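One bond has to be made and one broken in `O=[N+]([O-])/[CH:6]=[CH:1]/[CH2:2][O:9][CH:7]=[CH2:4]>>O=[N+]([O-])[C@@H:6]([CH2:4][CH:7]=[O:9])[CH:1]=[CH2:2]`: C4-C6 forms and O9-C2 breaks. As drawn, from left to right, this step is a Claisen-type [3,3]-sigmatropic rearrangement of an allyl vinyl or allyl aryl ether, sulfide or amine. The reactant is an open-chain ether. O9 links a vinyl group, made up of C7 and its methylene end C4, to the methylene carbon C2, and C2 is joined to C1, which is double-bonded to C6. C6 carries the nitro group and one hydrogen, and as drawn the nitro group and C2 stand trans across C1-C6. In the product O9 is the oxygen of an aldehyde: C7-O9 rises to a double bond and C4-C7 drops to a single bond. C2-C1 rises to a double bond, giving a vinyl group with C2 as its methylene end, and C1-C6 drops to a single bond. C6 bears four different substituents in the product, hydrogen, the nitro group, that vinyl group and the C4 methylene of the aldehyde chain, and is a stereocentre. A barrier is counted from the reactant at its lowest located minimum; no structure was relaxed in a solvent model: each such model acts on the gas-phase geometries as they are; one level serves throughout, B3LYP-D3(BJ)/def2-SVP, and the energies are electronic. For this step the calculation gives a barrier of 30.0 kcal/mol in the gas phase and of 29.7 kcal/mol in a conductor-like polarizable continuum model of acetonitrile: a change of -0.3 kcal/mol. In the class as counted, 2,229 steps, the shifts centre on a median of -1.2 kcal/mol, with eight of ten inside -2.1 kcal/mol to -0.2 kcal/mol; this step is one of the counted; it lies within that span. For a further step that belongs to this class, its barrier in the gas phase less 1.2 kcal/mol stands for the one in the conductor-like model of acetonitrile, plus or minus 1.0 kcal/mol (so far does the span reach from its median); the margin is as wide as the shift scatters in the class and says nothing of a model's accuracy; the margin of this class is larger than half of its median shift (1.0 kcal/mol against 1.2 kcal/mol): in eight of ten counted steps the barrier shifts the same way, by -2.1 kcal/mol at one end and -0.2 kcal/mol at the other. This step's barrier by the rule is 30.0 kcal/mol less 1.2 kcal/mol, which is 28.8 kcal/mol, beside 29.7 kcal/mol computed in the conductor-like model of acetonitrile, a distance of 0.9 kcal/mol, inside the margin; without the 1.2 kcal/mol of the rule the gap is 0.3 kcal/mol, the smaller of the two: here the 1.2 kcal/mol takes the estimate further off.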